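The structures come first: `COc1ccc([C:10]2=[CH:9][C@@H:7]3[CH:3]=[CH:5][C@H:2]2[C:1](=O)[O:11]3)cc1>>O=[C:1]=[O:11].COc1ccc(-[c:10]2[cH:2][cH:5][cH:3][cH:7][cH:9]2)cc1`.

What would happen to this bicycle? The forecaster thought at the outset of the bridge: the lactone bridge should leave as carbon dioxide, and the remaining six-membered carbocycle should become a benzene ring.

The step drawn here, read from left to right, is a retro-Diels-Alder loss of carbon dioxide from the bicyclic adduct of a 2-pyrone and an alkyne.

Which atoms matter? C2 carries the carbonyl carbon C1, and C7 carries the ring oxygen O11. C10 bears the methoxyphenyl group and is bonded to C2 in the six-membered ring. C2-C1 and C7-O11 are the two bonds that break.

How high should the climb be? The forecaster reasoned that both bonds would have to break before the new ring paid back its gain in full. It argued that this gain and the aryl conjugation, which it mistakenly placed at C2 rather than at the C9-C10 double bond, would moderate the cost.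

How should the two bonds compare? The forecaster reasoned, mistakenly, that loosening C2-C1 would put electron density at C2 that the aryl ring and its methoxy group could spread out; in fact that ring sits on C10, the middle carbon of the allyl unit, so density at C2 cannot spread into it. The forecaster also held that loosening C7-O11 would give a comparable allylic situation at C7 with no aryl support, again mistakenly, since it is C7 that would be conjugated with the aryl ring, through C9 and C10. The forecaster judged the carbon-oxygen bond to be shorter and stiffer. On its reasoning, C2-C1 should therefore stretch appreciably further than C7-O11 at the transition state.

Where on the path should that transition state stand? The forecaster concluded that it would be central because the products should lie far below the reactant.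

Now the bonds themselves. How long is the bond to the carbonyl carbon? The optimised structures give C2-C1 at 1.55 Å at the reactant end of the path and C2-C1 at 1.70 Å at the transition state. The forecast of 2.25 Å for C2-C1 came out 0.55 Å too long.

And the bond to the ring oxygen? Here the path runs from C7-O11 at 1.47 Å at the reactant end of the path to C7-O11 at 1.94 Å at the transition state. The forecast of 1.95 Å for C7-O11 came out 0.01 Å too long, which counts as a hit.

What motion crosses the saddle point? The structure there has a single imaginary frequency of 514i cm-1. C2-C1 makes up 37% of the stretching of the two breaking bonds in the imaginary mode, and C7-O11 makes up 63% of the stretching of the two breaking bonds in the imaginary mode.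

How far have the bonds come at that point? By bond order is meant the Wiberg bond order in the IAO basis, by charge the IAO charge, at B3LYP-D3(BJ)/def2-SVP. The bond order of C2-C1 at the transition state, 0.70, is larger than that of C7-O11, 0.45. C2-C1 has covered 23% of the way to its product bond order at the transition state, and C7-O11 has covered 50% of the way to its product bond order. On average the two breaking bonds stand at 37% of their change in bond order. As to the place of the saddle point on the path, the blind forecast that the transition state would be central does not hold: this is an early transition state.

In what sequence do the bonds move? Along the path C7-O11 changes before C2-C1, and along the path the bonds change in one stage. The computed structure has a synchronicity of 0.64 at the transition state.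

That leaves the energies. What follows is electronic energy with zero-point energy at ωB97M-V/def2-TZVP on geometries from B3LYP-D3(BJ)/def2-SVP in the gas phase wherever nothing else is named, with each barrier counted from the reactant at its lowest located minimum. The two sides of the step are separated by a -45.3 kcal/mol reaction energy in electronic energy with zero-point energy between the separate, relaxed molecules of the two sides at ωB97M-V/def2-TZVP//B3LYP-D3(BJ)/def2-SVP in the gas phase.

How high is the climb to the saddle point? The calculation arrives at a barrier in electronic energy with zero-point energy above the reactant at its lowest located minimum at ωB97M-V/def2-TZVP//B3LYP-D3(BJ)/def2-SVP in the gas phase that comes to 16.3 kcal/mol. The blind forecast of 27.0 kcal/mol for the barrier in electronic energy with zero-point energy above the reactant at its lowest located minimum at ωB97M-V/def2-TZVP//B3LYP-D3(BJ)/def2-SVP in the gas phase came out 10.7 kcal/mol too high.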